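What sits on the reacting atoms? In the alkene `[CH2:8]=[C:4](C)Cl`, C4 carries a chlorine and a methyl group, and C8 is a bare methylene end. In the partner `[O:3]=[C:9]([O:1][OH:10])C1CCCC1`, C9 carries a cyclopentane ring and the doubly bonded O3, and it is joined to O1, which leads through O10 to H10.

As drawn, the step runs `C[C:4](Cl)=[CH2:8].C1CCC([C:9](=[O:3])[O:1][OH:10])C1>>C[C@:4]1(Cl)[CH2:8][O:10]1.C1CCC([C:9]([OH:3])=[O:1])C1`. What must change can be counted from the two sides. Three bonds form: C8-O10, C4-O10 and H10-O3. Two break: O10-H10 and O10-O1. C8-C4 drops to a single bond, C9-O3 drops to a single bond, and O1-C9 rises to a double bond. One product holds a three-membered ring. The step drawn here, read from left to right, is an epoxidation of an alkene by a peracid (the Prilezhaev reaction).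

None of this says what the step costs. How high is the saddle point between these two sides? And how far does that number differ from one level of theory to another? Both questions need a calculation. The saddle point and the minima on both sides were optimised at B3LYP-D3(BJ)/def2-SVP, and every other level here is a single point on those geometries. What follows is electronic energy at B3LYP-D3(BJ)/def2-SVP in the gas phase wherever nothing else is named, with each barrier counted from the separated molecules.

Start with the level that found the structures: the saddle point has a barrier above the separated molecules, in electronic energy at B3LYP-D3(BJ)/def2-SVP in the gas phase that comes to 14.2 kcal/mol. What do the single points report? The first gives a barrier above the separated molecules, in electronic energy at M06-2X/6-311+G(d,p)//B3LYP-D3(BJ)/def2-SVP in the gas phase that comes to 28.5 kcal/mol. The second gives a barrier above the separated molecules, in electronic energy at PBE0-D3(BJ)/def2-TZVP//B3LYP-D3(BJ)/def2-SVP in the gas phase that comes to 19.5 kcal/mol. Two single points remain. One of them gives a barrier above the separated molecules, in electronic energy at ωB97X-D/6-311+G(d,p)//B3LYP-D3(BJ)/def2-SVP in the gas phase that comes to 24.1 kcal/mol. The other gives a barrier above the separated molecules, in electronic energy at ωB97X-D/def2-SVP//B3LYP-D3(BJ)/def2-SVP in the gas phase that comes to 25.1 kcal/mol.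

What of the two ends of the path? The step starts from the level of the optimisation, with a -48.1 kcal/mol reaction energy between the separate, relaxed molecules of the two sides, in electronic energy at B3LYP-D3(BJ)/def2-SVP in the gas phase. The single points in the same order bring a -54.5 kcal/mol reaction energy between the separate, relaxed molecules of the two sides, in electronic energy at M06-2X/6-311+G(d,p)//B3LYP-D3(BJ)/def2-SVP in the gas phase. Next comes a -50.1 kcal/mol reaction energy between the separate, relaxed molecules of the two sides, in electronic energy at PBE0-D3(BJ)/def2-TZVP//B3LYP-D3(BJ)/def2-SVP in the gas phase. Then the calculation has a -52.1 kcal/mol reaction energy between the separate, relaxed molecules of the two sides, in electronic energy at ωB97X-D/6-311+G(d,p)//B3LYP-D3(BJ)/def2-SVP in the gas phase. The final entry is a -53.7 kcal/mol reaction energy between the separate, relaxed molecules of the two sides, in electronic energy at ωB97X-D/def2-SVP//B3LYP-D3(BJ)/def2-SVP in the gas phase.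

A sceptic still wants each barrier set against the one at the level of the optimisation. How large is each gap, and in which direction? Take the first single point: from B3LYP-D3(BJ)/def2-SVP to M06-2X/6-311+G(d,p)//B3LYP-D3(BJ)/def2-SVP the barrier, counted from the separated molecules, rises by 14.3 kcal/mol; both barriers are in electronic energy in the gas phase. For the second, from B3LYP-D3(BJ)/def2-SVP to PBE0-D3(BJ)/def2-TZVP//B3LYP-D3(BJ)/def2-SVP the barrier, counted from the separated molecules, rises by 5.3 kcal/mol; both barriers are in electronic energy in the gas phase. For the third, from B3LYP-D3(BJ)/def2-SVP to ωB97X-D/6-311+G(d,p)//B3LYP-D3(BJ)/def2-SVP the barrier, counted from the separated molecules, rises by 9.9 kcal/mol; both barriers are in electronic energy in the gas phase. And for the fourth, from B3LYP-D3(BJ)/def2-SVP to ωB97X-D/def2-SVP//B3LYP-D3(BJ)/def2-SVP the barrier, counted from the separated molecules, rises by 10.9 kcal/mol; both barriers are in electronic energy in the gas phase.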